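Two paths leave from the same molecule, `O=[S@:8]1[CH2:4][C:2](c2ccccn2)=[CH:5][CH2:7][O:3]1`, and you will find that they go by two names, endo and exo, while the bonds they change are the same. What do you see when you read it? A six-membered ring runs from S8 to C4, on to C2, C5 and C7, then to O3 and back to S8. C2 carries the pyridine ring and shares a double bond with C5, and S8 carries a second oxygen outside the ring.

Now write out the reaction that both paths share: `O=[S@:8]1[CH2:4][C:2](c2ccccn2)=[CH:5][CH2:7][O:3]1>>O=[S:8]=[O:3].c1ccc([C:2](=[CH2:4])[CH:5]=[CH2:7])nc1`. Which bonds have to go? Follow the labels round the ring and you meet two: C4-S8 breaks and C7-O3 breaks, in the same step. What becomes of the atoms left behind? S8 keeps O3 and its other oxygen, and leaves as `O=[S:8]=[O:3]`. The four carbons C4, C2, C5 and C7 stay joined in a chain, with the pyridine ring still on C2, and that fragment leaves as `[CH2:7]=[CH:5][C:2](=[CH2:4])c1ccccn1`. Look at the bonds in between, too. C4-C2 rises to a double bond, C5-C7 rises to a double bond and O3-S8 rises to a double bond, while C2-C5 drops to a single bond. Count the atoms that take part and you have a ring of six at the transition state on either path: C2, C4, S8, O3, C7 and C5. The names endo and exo belong to these two transition states.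

So what is open? How high is the barrier on each path? Do the two paths share one barrier, or does one of them come out favoured? And do the transition states differ in where they stand along the path?

Time for the energies. What follows is electronic energy at ωB97M-V/def2-TZVP on geometries from B3LYP-D3(BJ)/def2-SVP in the gas phase wherever nothing else is named, with each barrier counted from the reactant at its lowest located minimum. Put the exo path beside the endo path, and going from the exo path to the endo path lowers the barrier in electronic energy above the reactant at its lowest located minimum at ωB97M-V/def2-TZVP//B3LYP-D3(BJ)/def2-SVP in the gas phase by 1.8 kcal/mol, from 26.3 kcal/mol to 24.5 kcal/mol. Which of them is favoured, then? The endo path is favoured over the exo path, of the paths computed.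

What sets these two transition states apart? To ask that, you need a measure of bond change: by bond order is meant the Wiberg bond order in the IAO basis, by charge the IAO charge, at B3LYP-D3(BJ)/def2-SVP. Where does each transition state stand between reactant and products? The transition state is central in both paths. Next, look at the two breaking bonds and the four atoms they join, C4, S8, C7 and O3. Do the paths part company there? The two paths are about the same in the share of its change in bond order that C4-S8 has made, the share of its change in bond order that C7-O3 has made, the charge on C4, the charge on C7, the charge on O3 and the charge on S8, all at the transition state.

Turn now to the products. Both paths end in the same two molecules. The reaction energy in electronic energy between the separate, relaxed molecules of the two sides at ωB97M-V/def2-TZVP//B3LYP-D3(BJ)/def2-SVP in the gas phase on the exo path, 12.5 kcal/mol, and that on the endo path, 12.5 kcal/mol, are about the same. One question remains: what do the two barriers look like at the level of the geometries themselves? The barrier in electronic energy above the reactant at its lowest located minimum at B3LYP-D3(BJ)/def2-SVP in the gas phase on the exo path, 22.3 kcal/mol, and that on the endo path, 21.4 kcal/mol, are about the same.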